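`CC[C@@:9]1(c2ccc([N+](=O)[O-])cc2)[CH2:2][C:4](=O)[O:7]1`

Two groups sit on C9, an ethyl group and a para-nitrophenyl group, and next to C9 in the ring stand the methylene carbon C2 and the ring oxygen O7, as drawn in `CC[C@@:9]1(c2ccc([N+](=O)[O-])cc2)[CH2:2][C:4](=O)[O:7]1>>CC[C:9](c1ccc([N+](=O)[O-])cc1)=[O:7].O=[C:4]=[CH2:2]`. As drawn, from left to right, this step is a [2+2] cycloreversion of a beta-lactone to a ketene and a carbonyl compound.

The reactant `CC[C@@:9]1(c2ccc([N+](=O)[O-])cc2)[CH2:2][C:4](=O)[O:7]1` contains a four-membered ring of C9, C2, C4 and O7: C9 is joined to C2, C2 to C4, C4 to O7 and O7 back to C9. C4 is the carbonyl carbon of the lactone. It carries an exocyclic oxygen by a double bond, and its remaining two bonds run to C2 and O7. C2 bears two hydrogens and no other substituent, so it links the carbonyl carbon C4 to C9. C9 carries no hydrogen and is the sole stereocentre of the reactant. Its four bonds go to the ethyl group, the aryl ring, C2 and O7. O7 is therefore bound to an acyl carbon on one side and a tertiary carbon on the other. The nitro group stands para to the bond from the aryl ring to C9, and no bond of the aryl ring, the nitro group or the ethyl group changes in this step.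

Two bonds break, C2-C9 and O7-C4, and these two share no atom. The other two ring bonds, C2-C4 and C9-O7, each rise to a double bond, and the ring is gone. O7 is now the carbonyl oxygen of the aryl ethyl ketone `CC[C:9](c1ccc([N+](=O)[O-])cc1)=[O:7]`, where C9 is no longer a stereocentre, and C2 and C4 make up the ketene `O=[C:4]=[CH2:2]`.

Gas phase, electronic energies, barriers from the reactant at its lowest located minimum; the geometries come from B3LYP-D3(BJ)/def2-SVP. 48.8 kcal/mol at B3LYP-D3(BJ)/def2-SVP, 55.7 kcal/mol at ωB97M-V/def2-TZVP: this step's barrier moves by +6.9 kcal/mol between the two. Of its class 161 steps are computed alike: for them that move has a median of +5.4 kcal/mol, and eight of ten lie between +3.5 kcal/mol and +7.9 kcal/mol: this step lies inside that span. Add the class's median to a barrier at B3LYP-D3(BJ)/def2-SVP: in eight of ten or more of these steps the sum lay within 2.5 kcal/mol of the barrier at ωB97M-V/def2-TZVP; on a next step of the class allow for as much. On this step itself 48.8 kcal/mol with the median added gives 54.2 kcal/mol, 1.5 kcal/mol from the 55.7 kcal/mol at ωB97M-V/def2-TZVP: within that allowance.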